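What barrier, and what lengths of the two changing bonds at the transition state, belong to the step `[Cl:8][c:5]1nc(nc2n(Cc3ccccc3)cnc12)-c1ccco1.c1ccc[n-:6]1>>[Cl-:8].c1ccoc1-c1nc2n(Cc3ccccc3)cnc2[c:5](n1)-[n:6]1cccc1`?

The forecaster reasoned that C5 should be activated by the two nitrogens of its ring, which should take up the negative charge developed on addition. The forecaster judged the fused imidazole ring and the furyl group to be mild donors at most, and it expected scant further activation from them. Pyrrolide was thought to be a fairly weak nucleophile, because its charge should be spread over its ring. The forecaster reasoned that its nitrogen lone pair would be available all the same in the gas phase. Chloride was thought to be a good leaving group. The forecaster reasoned that the weak nucleophile would need to get close before charge could flow into the ring, so C5-N6 should be well formed but long at the saddle point. Cl8-C5 was expected to be stretched, since loss of chloride should begin with the uptake of charge by the ring. The forecaster reasoned that the weak nucleophile and the disturbed aromatic ring would raise the barrier, while the ring nitrogens and the good leaving group would lower it.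

What happens here is an attack of an anion at an aromatic carbon that carries a halogen. Two bonds change: C5-N6 forms and Cl8-C5 breaks. The origin of the structures and energies is the neural network potential OrbMol v2. Counting starts at the partners' complex, with gas-phase electronic energy.

The step as a whole has a reaction energy of -40.3 kcal/mol, from start to end of the path, with the products still together as one complex. The height of the step comes next. The calculation arrives at an 18.1 kcal/mol barrier. The blind guess of 13.0 kcal/mol for the barrier lies 5.1 kcal/mol under the calculated value. One arrangement and conformer of the partners was followed, and a lower one may exist.

GFN2-xTB supplied the Wiberg bond orders and the charges. The new bond is described by C5-N6 measuring 1.40 Å in the path's last minimum and C5-N6 measuring 2.13 Å in the transition state. The forecast of 1.90 Å for C5-N6 is 0.23 Å shorter than the calculated value. The same bond carries a C5-N6 bond order of 0.32.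

The breaking bond carries a Cl8-C5 bond order of 0.94. Its length is given by Cl8-C5 measuring 1.73 Å at the path's reactant end and Cl8-C5 measuring 1.75 Å at the saddle point. The forecast of 2.05 Å for Cl8-C5 is 0.30 Å longer than the calculated value. The potential was fitted to ωB97M-V/def2-TZVPD. To match DFT on like steps, the energy of the saddle point was lowered by three tenths of a kcal/mol.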